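On seeing `COc1ccccc1[C:9]#[N+:5][O-:1].O=C[C:8](Cl)=[CH2:7]>>COc1ccccc1[C:9]1=[N:5][O:1][CH2:7][C@@:8]1(Cl)C=O`, the forecaster thought of one cyclic transition state in which both new bonds would be partly made. As drawn, from left to right, this step is a 1,3-dipolar cycloaddition of a nitrile oxide to an alkene. Partner A is `COc1ccccc1[C:9]#[N+:5][O-:1]`, which bears O1, N5 and C9, and partner B is `[CH2:7]=[C:8](Cl)C=O`, which bears C7 and C8. In partner A, C9 carries an aryl ring with a methoxy group in the ortho position. In partner B, C8 bears a chlorine and an aldehyde group, and C7 is the methylene end of the double bond. Two bonds form, C9-C8 and O1-C7, while C8-C7 drops to a single bond and C9-N5 drops from a triple to a double bond. The product is drawn with a five-membered ring.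

The forecaster reasoned that the aldehyde group and the chlorine would pull density out of the double bond and that C7 would become the natural point of attack for O1. The methoxy group was thought to feed density into the aryl ring, which should make partner A a reasonable donor. The forecaster argued that this pairing would favour O1-C7 over C9-C8. It argued that the two substituents on C8 would push the same way. One would therefore expect O1-C7 to be clearly the shorter of the two forming bonds at the transition state. The forecaster judged that activation of the alkene would help the barrier, and it judged that assembling two molecules into one tight cycle would cost entropy. The free-energy barrier should then come from the balance of these two effects. With both forming bonds still stretched and little pyramidalization at the ring carbons, the transition state should sit on the early side.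

The calculation locates a saddle point with a single imaginary frequency of 421i cm-1, and along the path the bonds change in one stage. The reacting atoms form a ring of five atoms there, and the shape is s-trans: the oxygen of the carbonyl group on C8 lies on the side of its bond to C8 away from the double bond C8-C7.

The two forming bonds come next, beginning with their final values. The closed ring has a C9-C8 distance of 1.52 Å at the product end of the path and an O1-C7 distance of 1.43 Å. The optimised saddle point has a C9-C8 distance of 2.28 Å at the transition state. The forecast of 2.35 Å for C9-C8 is 0.07 Å longer than the calculated value and counts as a hit. The same structure has an O1-C7 distance of 1.99 Å, and the forecast of 2.10 Å for O1-C7 is 0.11 Å longer than the calculated value and counts as a hit.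

How far the bonding has come is a separate question from the distances. By bond order is meant the Wiberg bond order in the IAO basis, by charge the IAO charge, at B3LYP-D3(BJ)/def2-SVP. The forming bonds show C9-C8 with a bond order of 0.25 at the transition state and O1-C7 with a bond order of 0.39. Three neighbouring bonds stand at C9-N5 with a bond order of 2.10, C8-C7 with a bond order of 1.45 and N5-O1 with a bond order of 1.32. C9-C8 has made 25% of its change in bond order, and O1-C7 has made 40% of its change in bond order. On average the two forming bonds stand at 33% of their change in bond order. In the imaginary mode, C9-C8 makes up 55% of the stretching of the two forming bonds in the imaginary mode, and O1-C7 makes up 45% of the stretching of the two forming bonds in the imaginary mode. On the position of this saddle point along the path, the blind forecast that the transition state would be early holds: this is an early transition state.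

Charge also passes between the molecules: partner A has given up 0.10 e of charge at the transition state, and partner B has taken up 0.10 e of charge at the transition state. At one reacting end, the calculation sets a charge of -0.38 e on O1 at the reactant end of the path beside a charge of -0.29 e on O1 at the transition state. At the other, it sets a charge of -0.24 e on C7 at the reactant end of the path beside a charge of -0.19 e on C7 at the transition state.

The energies remain. Energies are given in free energy (low modes after Grimme, 1 M) at ωB97M-V/def2-TZVP//B3LYP-D3(BJ)/def2-SVP in the gas phase and a barrier is counted from the separated molecules, unless something else is named. The cost of the saddle point can be divided between the partners and their mutual attraction: the 23.0 kcal/mol of electronic energy to distort partner A, the 7.5 kcal/mol of electronic energy to distort partner B and the electronic interaction energy of -26.4 kcal/mol between them add up to the barrier of 4.1 kcal/mol in electronic energy above the separated molecules at B3LYP-D3(BJ)/def2-SVP in the gas phase. The electronic distortion energy of partner B at B3LYP-D3(BJ)/def2-SVP in the gas phase, 7.5 kcal/mol, is smaller than that of partner A, 23.0 kcal/mol. For the step as a whole, the calculation has a reaction energy of -28.5 kcal/mol at ωB97M-V/def2-TZVP//B3LYP-D3(BJ)/def2-SVP in the gas phase, in free energy (low modes after Grimme, 1 M), between the separate, relaxed molecules of the two sides. The height of the free-energy barrier is the final question. On the geometries optimised at B3LYP-D3(BJ)/def2-SVP, the saddle point's and those of the minima on both sides, the barrier in free energy (low modes after Grimme, 1 M) above the separated molecules in the gas phase comes to 17.7 kcal/mol at B3LYP-D3(BJ)/def2-SVP, 21.3 kcal/mol at M06-2X/6-311+G(d,p), 20.1 kcal/mol at M06-2X/6-31G(d), 22.5 kcal/mol at ωB97X-D/def2-SVP and 21.3 kcal/mol at ωB97M-V/def2-TZVP. The blind forecast of 22.0 kcal/mol for the barrier in free energy (low modes after Grimme, 1 M) above the separated molecules at ωB97M-V/def2-TZVP//B3LYP-D3(BJ)/def2-SVP in the gas phase lies 0.7 kcal/mol over the calculated value and counts as a hit.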